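We have one bond to make and two to break in `N#CC[S@:7](=[O:2])[S:8][CH2:5]c1ccccc1>>N#CC[S:7][OH:2].c1ccc([CH:5]=[S:8])cc1`: H5-O2 forms, and H5-C5 and S8-S7 break. In the same step, C5-S8 rises to a double bond and S7-O2 drops to a single bond. Let us read the drawing slowly. S7 bears O2 and a cyanomethyl group, and S8 links S7 to C5, the benzylic carbon that carries the phenyl ring. H5 has to travel from C5 to O2. The reacting atoms H5, C5, S8, S7 and O2 form a ring of five atoms at the transition state. Two molecules come out: S7 leaves with O2, H5 and the cyanomethyl group, while C5 and S8 leave with the phenyl ring.

As drawn, from left to right, this step is a syn elimination of a thiosulfinate over five centres, giving a thiocarbonyl compound and a sulfenic acid.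

Now for the questions on the board. How high is the saddle point of this step? Which number do we get for it in each kind of energy? And what happens to that number when the structures stay put and the level changes?

We fix our convention here: energies are given in electronic energy at ωB97M-V/def2-TZVP//B3LYP-D3(BJ)/def2-SVP in the gas phase and a barrier is counted from the reactant at its lowest located minimum, unless something else is named. On that footing, the calculation gives this step a 28.8 kcal/mol barrier in electronic energy above the reactant at its lowest located minimum at ωB97M-V/def2-TZVP//B3LYP-D3(BJ)/def2-SVP in the gas phase.

Let us walk through the kinds of energy, one at a time. Zero-point energy is the vibrational energy that every molecule keeps even in its lowest vibrational state. With that term in place, we write a 25.4 kcal/mol barrier in electronic energy with zero-point energy above the reactant at its lowest located minimum at ωB97M-V/def2-TZVP//B3LYP-D3(BJ)/def2-SVP in the gas phase. Enthalpy brings us to a 25.1 kcal/mol barrier in enthalpy above the reactant at its lowest located minimum at ωB97M-V/def2-TZVP//B3LYP-D3(BJ)/def2-SVP in the gas phase. The next line for this saddle point is a 25.9 kcal/mol barrier in free energy (harmonic, 1 atm) above the reactant at its lowest located minimum at ωB97M-V/def2-TZVP//B3LYP-D3(BJ)/def2-SVP in the gas phase.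

How do the low modes enter? Our line for them is a 25.7 kcal/mol barrier in free energy (low modes after Grimme, 1 atm) above the reactant at its lowest located minimum at ωB97M-V/def2-TZVP//B3LYP-D3(BJ)/def2-SVP in the gas phase.

And what does the standard state do to each of these two? For the harmonic treatment we write a 25.9 kcal/mol barrier in free energy (harmonic, 1 M) above the reactant at its lowest located minimum at ωB97M-V/def2-TZVP//B3LYP-D3(BJ)/def2-SVP in the gas phase. For the low modes we write a 25.7 kcal/mol barrier in free energy (low modes after Grimme, 1 M) above the reactant at its lowest located minimum at ωB97M-V/def2-TZVP//B3LYP-D3(BJ)/def2-SVP in the gas phase.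

Now we go back to electronic energy, keep the structures, and change the level. We line the levels up on the board: level after level on the same structures (the saddle point and the minima on both sides, from B3LYP-D3(BJ)/def2-SVP), the barrier in electronic energy above the reactant at its lowest located minimum in the gas phase reads 17.0 kcal/mol at B3LYP-D3(BJ)/def2-SVP, 21.7 kcal/mol at B3LYP-D3(BJ)/6-31G(d), 25.2 kcal/mol at B3LYP-D3(BJ)/def2-TZVP, 17.2 kcal/mol at PBE0-D3(BJ)/def2-SVP and 28.8 kcal/mol at ωB97M-V/def2-TZVP. Each one can also be set against the level of the geometry. Keeping the functional and changing the basis set, in electronic energy in the gas phase, the change from B3LYP-D3(BJ)/def2-SVP to B3LYP-D3(BJ)/6-31G(d)//B3LYP-D3(BJ)/def2-SVP raises the barrier, counted from the reactant at its lowest located minimum, by 4.7 kcal/mol. Keeping the functional once again, in electronic energy in the gas phase, the change from B3LYP-D3(BJ)/def2-SVP to B3LYP-D3(BJ)/def2-TZVP//B3LYP-D3(BJ)/def2-SVP raises the barrier, counted from the reactant at its lowest located minimum, by 8.2 kcal/mol. Changing the functional on the same basis set, in electronic energy in the gas phase, the change from B3LYP-D3(BJ)/def2-SVP to PBE0-D3(BJ)/def2-SVP//B3LYP-D3(BJ)/def2-SVP moves the barrier, counted from the reactant at its lowest located minimum, by 0.2 kcal/mol: the two values count as about the same.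

Where does the step lead? We note a reaction energy that comes to -1.8 kcal/mol in electronic energy between the minima at the two ends of the path at B3LYP-D3(BJ)/def2-SVP in the gas phase. The step has a reaction energy that comes to 6.7 kcal/mol in electronic energy between the minima at the two ends of the path at ωB97M-V/def2-TZVP//B3LYP-D3(BJ)/def2-SVP in the gas phase.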